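Notes to self on this one. At the reactant end of the path the molecule is still in one piece: `COC[CH-:4][S@+:2](C)[CH:7](C)[CH3:9]`. S2 carries the formal positive charge and holds three carbons: C4, C7 and a methyl group. C4 carries the formal negative charge, one hydrogen and the methoxymethyl group. C7 holds a methyl group, one hydrogen and C9, and C9 is a methyl carbon with H9 as one of its three hydrogens. C4 and C9 are joined only through C7 and S2.

The step as drawn: `COC[CH-:4][S@+:2](C)[CH:7](C)[CH3:9]>>COC[CH2:4][S:2]C.C[CH:7]=[CH2:9]`. The step drawn here, read from left to right, is an alpha',beta elimination of a free sulfonium ylide over five centres, the ylide carbon taking the beta hydrogen, giving an alkene and a sulfide.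

Reading the two sides against each other, H9 has to leave C9 and end up on C4, and S2 has to part from C7. So H9-C4 forms, H9-C9 breaks and C7-S2 breaks, while C9-C7 rises to a double bond. S2 keeps C4 and its methyl group, which leaves the sulfide `COCCSC` on one side and the alkene `C=CC` on the other. Both are drawn neutral, so the two formal charges of the reactant are gone on the right-hand side. The methoxy oxygen has no bond on the list of changes.

Ground rules: the level is B3LYP-D3(BJ)/def2-SVP in the gas phase, the energies are given in electronic energy and a barrier is counted from the minimum at the reactant end of the path, unless something else is named. Also, bond orders are Wiberg bond orders in the IAO basis.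

Watch H9 and the C7-S2 bond here: 24% of the way along the stretch of the path in which the bonds change, the electronic energy at B3LYP-D3(BJ)/def2-SVP in the gas phase lies 5.5 kcal/mol above the minimum at the reactant end of the path; H9-C4 measures 2.22 Å (bond order 0.06), H9-C9 measures 1.11 Å (0.90), C7-S2 measures 2.05 Å (0.64).

Where on that stretch does the transition state lie? 59% of the stretch of the path in which the bonds change lies before the transition state.

How high is that point? The computed climb comes out as a barrier of 11.4 kcal/mol at B3LYP-D3(BJ)/def2-SVP in the gas phase, in electronic energy, above the minimum at the reactant end of the path. Beside it stands a barrier of 21.6 kcal/mol at ωB97M-V/def2-TZVP//B3LYP-D3(BJ)/def2-SVP in the gas phase, in electronic energy, above the minimum at the reactant end of the path.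

How far have the three drawn bonds come at that point? At the transition state the three forming and breaking bonds stand, on average, at 37% of their change in bond order; under 40% counts as early and over 60% as late, so it is early; the per cent of the stretch measures something else, the place on the way.

How do they stand against one another there? C7-S2 is further along than H9-C4 at the transition state, and C7-S2 is further along than H9-C9 at the transition state.

And H9-C9 and H9-C4: do they change together or one after the other? Along the path H9-C9 and H9-C4 change together. Along the path the bonds change in one stage.

Where does each drawn bond reach the midpoint of its change? H9-C4 has made half of its change by 64% of the stretch of the path in which the bonds change, H9-C9 has made half of its change by 64% of that stretch, and C7-S2 has made half of its change by 59% of that stretch.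

Now H9 again, with C4 and C9 as its two partners, and S2 with C7: 75% of the way along the stretch of the path in which the bonds change, the electronic energy at B3LYP-D3(BJ)/def2-SVP in the gas phase lies 5.1 kcal/mol below the minimum at the reactant end of the path; H9-C4 measures 1.13 Å (bond order 0.81), H9-C9 measures 1.77 Å (0.12), C7-S2 measures 2.46 Å (0.17).

From the point at 75% of that stretch the energy has 25.3 kcal/mol yet to fall to the minimum at the product end of the path. The calculation finds a -30.4 kcal/mol reaction energy at B3LYP-D3(BJ)/def2-SVP in the gas phase, in electronic energy, between the minima at the two ends of the path.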